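Start with the groups around the reacting atoms in `C[N+:5](C)([O-:4])[CH2:7]/[CH:6]=[CH:3]/C1CCC1>>C[N:5](C)[O:4][C@@H:3](C1CCC1)[CH:6]=[CH2:7]`. As drawn, from left to right, this step is a [2,3]-Meisenheimer rearrangement of an allylic amine oxide. The reactant is an overall neutral molecule with two formal charges. N5 carries the positive charge and bears two methyl groups, O4 and the methylene carbon C7. O4 carries the negative charge and is bonded to N5 alone. C7 joins N5 to C6, and C6 is the alkene carbon that bears one hydrogen and is double-bonded to C3. C3, at the other end of the alkene, bears one hydrogen and a cyclobutyl group, a four-membered carbon ring, and the alkene is drawn trans. In the step, C3-O4 forms and C7-N5 breaks. C3-C6 drops to a single bond, and C6-C7 rises to a double bond. In the product, N5 and O4 carry no formal charge, and C3 is a stereocentre bearing O4, a hydrogen, the cyclobutyl group and a terminal vinyl group made up of C6 and C7. B3LYP-D3(BJ)/def2-SVP, gas phase, for energies, geometries and harmonic frequencies alike; in this class one molecule passes through the saddle point, and both barriers count from the reactant at its lowest located minimum. The energy that vibrations keep at absolute zero, the zero-point energy, differs between starting point and saddle point: that difference is added to the electronic barrier. This step's correction, -1.5 kcal/mol, is the barrier with zero-point energy, 8.2 kcal/mol, less the electronic barrier, 9.7 kcal/mol. In the 91 steps counted for this class the median correction is -1.5 kcal/mol, four in five from -1.9 kcal/mol to -0.9 kcal/mol; this step's correction lies inside that range. To estimate a further step of this class, take 1.5 kcal/mol off its electronic barrier and expect to be within 0.6 kcal/mol, as for at least four in five counted steps. Applied here the rule yields 8.2 kcal/mol, the calculation 8.2 kcal/mol; that leaves 0.0 kcal/mol, which is inside the margin. This step's electronic barrier is better taken from ωB97M-V/def2-TZVP, which on the same geometries gives 21.0 kcal/mol.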